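`[H]/[N:5]=[C:8](\C)[C:1](=C)[C:3](N)=O`

Four atoms carry this whole step, and we start with them: C3, C1, C8 and N5 form the ring at the transition state. Let us put the reaction on the board, with those labels on it: `[H]/[N:5]=[C:8](\C)[C:1](=C)[C:3](N)=O>>C=[C:1]=[C:8](C)[NH:5][C:3](N)=O`.

Take the left side slowly. N5 bears one hydrogen and is double-bonded to C8. C8 carries a methyl group and is joined to C1. C1 has a methylene group on it through a double bond, and it also holds C3. C3 is the carbonyl carbon, with its oxygen and its amino group. Now the right side. C3 still has its oxygen and its amino group, but its partner has changed: it sits on N5, which keeps its hydrogen. C1 now stands between two double bonds, one to the methylene carbon and one to C8.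

So the bookkeeping is short. C3-N5 forms and C3-C1 breaks. C1-C8 rises to a double bond, and C8-N5 drops to a single bond. One group has walked across the ring, from a carbon to a nitrogen.

That leaves us with three things to ask. How high is the pass for this shift? Where on the path does the saddle point lie? And do the bond being made and the bond being lost change together, or one after the other?

Let us fix our conventions on the board. Barriers are counted from the minimum at the reactant end of the path; unless something else is named they are given in electronic energy, in the gas phase, at B3LYP-D3(BJ)/def2-SVP. The charges are IAO charges and the bond orders are of Wiberg's kind, in the IAO basis.

We begin with the height of the pass. The calculation gives a barrier in electronic energy above the minimum at the reactant end of the path at B3LYP-D3(BJ)/def2-SVP in the gas phase that comes to 68.0 kcal/mol. Right beside it we write a barrier in electronic energy above the minimum at the reactant end of the path at ωB97M-V/def2-TZVP//B3LYP-D3(BJ)/def2-SVP in the gas phase that comes to 68.3 kcal/mol.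

Where on the path do we find that saddle point? The transition state comes at 46% of the stretch of the path in which the bonds change. Now let us turn to the bonds themselves. Judged by how far the bond changes have come, the transition state is late.

We walk along the path and stop to look at the two bonds at C3, the one to N5 and the one to C1. At 50% of the stretch of the path in which the bonds change the electronic energy at B3LYP-D3(BJ)/def2-SVP in the gas phase is 67.8 kcal/mol above the minimum at the reactant end of the path, with C3-N5 at 1.56 Å (bond order 0.75), C3-C1 at 2.16 Å (0.34).

How do the bond being made and the bond being lost run against each other? C3-N5 reaches half of its change at 35% of the stretch of the path in which the bonds change. For the other bond, C3-C1 reaches half of its change at 42% of that stretch. And the shape of the whole change? Along the path the bonds change in one stage.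

Now we go on to the close of the stretch and look at the same two bonds once more. At 100% of the stretch of the path in which the bonds change the electronic energy at B3LYP-D3(BJ)/def2-SVP in the gas phase is 26.4 kcal/mol above the minimum at the reactant end of the path, with C3-N5 at 1.44 Å (bond order 0.95), C3-C1 at 2.82 Å (0.00). At 100% of that stretch the path is not yet at its end: the energy there lies 12.6 kcal/mol above the minimum at the product end of the path. The step has a reaction energy of 13.8 kcal/mol in electronic energy between the minima at the two ends of the path at B3LYP-D3(BJ)/def2-SVP in the gas phase.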